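I begin with what the forecaster had in front of it. It had the structures, the bonds that change, the level, the medium and the question. It had no number from the calculation. I start from the same drawing: `[CH:2]#[N+:1][NH-:9].C[C:7](C(=O)C(F)(F)F)=[CH2:3]>>C[C@:7]1(C(=O)C(F)(F)F)[NH:9][N:1]=[CH:2][CH2:3]1`.

As drawn, from left to right, this step is a 1,3-dipolar cycloaddition of a nitrile imine to an alkene.

Partner A is `[CH:2]#[N+:1][NH-:9]`, which bears N1, C2 and N9, and partner B is `[CH2:3]=[C:7](C)C(=O)C(F)(F)F`, which bears C3 and C7.

I read the drawing atom by atom. N1 stands in the middle of partner A. It is triple-bonded to C2 and single-bonded to N9. N1 carries the formal positive charge and N9 the formal negative one. C3 is the methylene end of the double bond in partner B. C7 is the other end, and it bears a methyl group and the trifluoroacetyl group. The product is `C[C@@:7]1(C(=O)C(F)(F)F)[CH2:3][CH:2]=[N:1][NH:9]1`. Its ring has five atoms: C7, N9, N1, C2 and C3. The two new bonds are C2-C3 and N9-C7. C3-C7 drops to a single bond, and N1-C2 drops from a triple to a double bond. I commit to that reading and move on.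

Now the reasoning made from the structures alone. The forecaster reasoned that the trifluoroacetyl group would make the alkene strongly electron-poor. It concluded that partner A would act as the electron-rich side. The forecaster thought that C2 would be the nucleophilic end of partner A. It judged that C3 would be the most electrophilic site of partner B. C2-C3 should therefore form well ahead of N9-C7. C7 should be the less electrophilic end of the alkene. The N9-C7 distance should stay long. The forecaster reasoned that the acceptor would narrow the frontier-orbital gap and keep the barrier low. It thought that the methyl group on C7 would take back part of that activation. The forecaster expected a strongly exothermic step. It concluded that the transition state would lie early on the path. Both forming bonds should still be long there.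

Now I turn to the calculation. The saddle point of this path, with the trifluoroacetyl carbonyl group s-trans to the reacting double bond, has a single imaginary frequency of 334i cm-1. The optimised structure has C2-C3 measuring 2.22 Å at the transition state. The forecast of 2.18 Å for C2-C3 came out 0.04 Å too short, which counts as a hit. Across the ring sits N9-C7 measuring 2.63 Å. The forecast of 2.50 Å for N9-C7 came out 0.13 Å too short, which counts as a hit. For comparison, the closed ring has C2-C3 measuring 1.51 Å at the product end of the path and N9-C7 measuring 1.49 Å.

Distances alone leave me short of a measure of bonding. The bond orders are of Wiberg's kind, in the IAO basis and the charges are IAO charges, at B3LYP-D3(BJ)/def2-SVP. The saddle point carries C2-C3 with a bond order of 0.30 at the transition state and N9-C7 with a bond order of 0.13. The ring atoms also hold C2-N1 with a bond order of 2.13, C3-C7 with a bond order of 1.58 and N1-N9 with a bond order of 1.52. How far has each new bond come? C2-C3 has covered 28% of the way to its product bond order, and N9-C7 has covered 13% of the way to its product bond order. On average the two forming bonds stand at 20% of their change in bond order. The blind forecast that the transition state would be early holds: the saddle point is early.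

On to the sequence. Along the path C2-C3 changes before N9-C7. The imaginary mode says the same in its own terms: C2-C3 makes up 84% of the stretching of the two forming bonds in the imaginary mode, and N9-C7 makes up 16% of the stretching of the two forming bonds in the imaginary mode. The path has a single stage.

Charge next. Partner A has given up 0.12 e of charge at the transition state, and partner B has taken up 0.12 e of charge at the transition state. On C2 I read a charge of -0.20 e on C2 at the reactant end of the path and then a charge of -0.12 e on C2 at the transition state. On N9 I read a charge of -0.40 e on N9 at the reactant end of the path and then a charge of -0.34 e on N9 at the transition state.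

Then the frontier orbitals of the two partners. Partner A has the HOMO of partner A at -6.5 eV at B3LYP-D3(BJ)/def2-SVP and the LUMO of partner A at -0.7 eV at B3LYP-D3(BJ)/def2-SVP. Partner B has the HOMO of partner B at -7.8 eV at B3LYP-D3(BJ)/def2-SVP and the LUMO of partner B at -2.4 eV at B3LYP-D3(BJ)/def2-SVP. The gap from the HOMO of partner A to the LUMO of partner B at B3LYP-D3(BJ)/def2-SVP, 4.1 eV, is smaller than the gap from the HOMO of partner B to the LUMO of partner A at B3LYP-D3(BJ)/def2-SVP, 7.2 eV.

Now the energies. Here the level is ωB97X-D/def2-TZVP//B3LYP-D3(BJ)/def2-SVP in the gas phase, energies are told in electronic energy and a barrier is measured from the separated molecules, save where something else is named. Partner A needs 7.9 kcal/mol of electronic energy to distort partner A into its transition-state shape at B3LYP-D3(BJ)/def2-SVP in the gas phase. Partner B needs 3.4 kcal/mol of electronic energy to distort partner B into its transition-state shape at B3LYP-D3(BJ)/def2-SVP in the gas phase. Against these stands an electronic interaction energy of -14.4 kcal/mol between the two distorted partners at the transition state at B3LYP-D3(BJ)/def2-SVP in the gas phase. Over the whole step I get a reaction energy of -62.2 kcal/mol in electronic energy between the separate, relaxed molecules of the two sides at ωB97X-D/def2-TZVP//B3LYP-D3(BJ)/def2-SVP in the gas phase.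

One height remains. The calculation arrives at a barrier of 3.4 kcal/mol in electronic energy above the separated molecules at ωB97X-D/def2-TZVP//B3LYP-D3(BJ)/def2-SVP in the gas phase. The blind forecast of 10.0 kcal/mol for the barrier in electronic energy above the separated molecules at ωB97X-D/def2-TZVP//B3LYP-D3(BJ)/def2-SVP in the gas phase came out 6.6 kcal/mol too high.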